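The two ethers `C=CCOc1ccccc1CCC` and `C=CCOc1ccccc1NC(C)=O` differ in one group on the ring, a propyl group in the first and an acetamido group in the second. The step as drawn for the propyl member is `CCC[c:4]1c[cH:1][cH:12][cH:7][c:11]1[O:8][CH2:3][CH:9]=[CH2:6]>>CCC[C:4]1=C[CH:1]=[CH:12][C@H:7]([CH2:6][CH:9]=[CH2:3])[C:11]1=[O:8]`, and for the acetamido member it is `CC(=O)Nc1c[cH:1][cH:12][cH:7][c:11]1[O:8][CH2:3][CH:9]=[CH2:6]>>CC(=O)NC1=C[CH:1]=[CH:12][C@@H:7]([CH2:6][CH:9]=[CH2:3])[C:11]1=[O:8]`. In both, C11 carries the ether oxygen O8, and O8 carries the allyl chain through C3. C11 has two ring neighbours: C7, which bears a hydrogen, and the carbon with the varied group. C7-C6 forms and O8-C3 breaks, so the allyl chain moves from the oxygen to C7. C11-O8 rises to a double bond, C3-C9 rises to a double bond, and C9-C6 drops to a single bond. The varied group stands on neither of the two bonds that form or break; it sits next to C11.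

The propyl chain should have no specific interaction with O8, and its member should behave nearly like the unsubstituted parent. The N-H bond of the acetamido group should reach O8 in a weak contact, since an aryl ether oxygen should be a poor acceptor. The forecaster reasoned that O8 would become carbonyl-like and partly negative at the transition state, and that it would then accept the contact far better. A contact that strengthens along the path should favour the transition state over the reactant, and the forecaster expected a lower barrier for the acetamido member. The forecaster guessed a size for that gap as well.

Unless something else is named, barriers are counted from the reactant at its lowest located minimum and given in electronic energy, in the gas phase, at ωB97M-V/def2-TZVP//B3LYP-D3(BJ)/def2-SVP. The blind forecast that the acetamido member would have the lower barrier holds: the barrier in electronic energy above the reactant at its lowest located minimum at ωB97M-V/def2-TZVP//B3LYP-D3(BJ)/def2-SVP in the gas phase for the propyl member, 39.7 kcal/mol, is higher than that for the acetamido member, 36.0 kcal/mol. On the size of the gap, the blind forecast of 2.5 kcal/mol for the gap by which the acetamido member would lie below the other, both barriers taken in electronic energy above the reactant at its lowest located minimum at ωB97M-V/def2-TZVP//B3LYP-D3(BJ)/def2-SVP in the gas phase, came out 1.2 kcal/mol too small, which counts as a hit. Going from one member to the other, the barrier in electronic energy above the reactant at its lowest located minimum at ωB97M-V/def2-TZVP//B3LYP-D3(BJ)/def2-SVP in the gas phase of the propyl member lies 3.7 kcal/mol above that of the acetamido member.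

The varied group stands beside the carbon that carries O8, and the transition states come next. By bond order is meant the Wiberg bond order in the IAO basis, at B3LYP-D3(BJ)/def2-SVP. The two reacting bonds stand at 2.22 Å for C7-C6 and 2.13 Å for O8-C3 at the transition state of the propyl member, against 2.28 Å for C7-C6 and 2.16 Å for O8-C3 at the transition state of the acetamido member. The two members are about the same in the O8-C3 distance and the mean share of their change in bond order that the two forming and breaking bonds have made, all at the transition state. At the forming bond, C7-C6 at the transition state of the propyl member, 2.22 Å, is shorter than that bond at the transition state of the acetamido member, 2.28 Å. O8-C3 is further along than C7-C6 at the transition state of the propyl member, and at the transition state of the acetamido member, O8-C3 is further along than C7-C6. The calculation assigns a synchronicity of 0.71 at the transition state of the propyl member and a synchronicity of 0.66 at the transition state of the acetamido member. Along the path, the transition state is central in both members. At the end of the step, the reaction energy in electronic energy between the reactant and the product, each at its lowest located minimum at ωB97M-V/def2-TZVP//B3LYP-D3(BJ)/def2-SVP in the gas phase for the acetamido member, 5.1 kcal/mol, is lower than that for the propyl member, 9.1 kcal/mol. Counted at the level of the geometries, the barrier in electronic energy above the reactant at its lowest located minimum at B3LYP-D3(BJ)/def2-SVP in the gas phase for the propyl member, 33.7 kcal/mol, is higher than that for the acetamido member, 29.4 kcal/mol.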